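`N#Cc1ccc([N:2]=[N+:3]=[N-:7])cc1.COC[CH:5]=[CH2:1]`

Look at the ring of five reacting atoms at the saddle point, N2, N3, N7, C1 and C5, and keep it in view as you read the reaction: `N#Cc1ccc([N:2]=[N+:3]=[N-:7])cc1.COC[CH:5]=[CH2:1]>>COC[C@@H:5]1[N:2](c2ccc(C#N)cc2)[N:3]=[N:7][CH2:1]1`.

As drawn, from left to right, this step is a 1,3-dipolar cycloaddition of an azide to an alkene.

Now take the partners one at a time. What stands on the left? The first molecule is an aryl azide: a benzene ring with a chain of three nitrogens on one carbon and a cyano group para to that chain. Read the chain outward from the benzene ring. N2 is bonded to the ring carbon, N3 is the middle atom with a formal plus charge, and N7 is the end atom with a formal minus charge. As drawn, a double bond joins N2 to N3, and another joins N3 to N7.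

And the second molecule? It is an alkene with a methoxymethyl group on one of its two carbons. C5 carries one hydrogen and that methoxymethyl group, so the ether oxygen stands one carbon away from C5. C1 is a methylene end with two hydrogens and no other group. A double bond joins C5 to C1.

Which atoms meet? N2 meets C5, and N7 meets C1. Two bonds form, N2-C5 and N7-C1, and a ring closes through N3 and the carbon pair. Does anything break? No bond comes apart in this step. N2-N3 drops to a single bond. C5-C1 drops to a single bond.

What do the reacting atoms bear in the product? N2 now has three bonds: to the aryl group, to N3 and to C5. N3 and N7 carry no substituent, a double bond joins them, and the formal charges are gone. C5 keeps its hydrogen and its methoxymethyl group, and it is now a stereocentre, drawn with one configuration. C1 is a methylene group between C5 and N7. The aryl group and the methoxymethyl group therefore stand on neighbouring ring atoms, N2 and C5. The cyano group stays on the benzene ring, away from all five reacting atoms.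

At B3LYP-D3(BJ)/def2-SVP in the gas phase: electronic energies, counted from the complex of the two partners; a bond's progress is the share made of its change in Wiberg bond order between the path's two ends.

The barrier comes to 18.2 kcal/mol, the reaction energy to -22.4 kcal/mol.

The saddle point has N2-C5 at 2.22 Å (bond order 0.29) and N7-C1 at 2.07 Å (bond order 0.40).

At the saddle point the two forming bonds have come 35% of their way on the mean; its class, 434 steps computed alike, has a median of 35%, with eight of ten from 26% to 39%: this step lies inside that span.

Of these steps the half with a reaction energy of -21.0 kcal/mol or under has its saddle points at a median of 34%, the other half at 37%: in this class the bonds have come less far at the saddle points of the more downhill steps; this step is of the more downhill half.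

From class to class: of the 87 classes computed alike, the third whose median reaction energies are the most downhill (-107.9 kcal/mol to -31.5 kcal/mol) has its classes' saddle points at a median of 27%, the middle third 39%, the third at the uphill end (-9.5 kcal/mol to +39.7 kcal/mol) 51%; this step's class, at -21.0 kcal/mol, is of the middle third; for related steps textbooks know this direction, the more downhill the earlier the saddle point, as the Hammond postulate.

Eight of ten or more of the steps of this step's class keep within 9 points of its median; allow for as much on a next step of the class; less far the more downhill that next step is.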